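Bonds to track in `CC(=O)N1[CH2:3][CH:6]=[C:8](c2ccc(C)cc2)[CH2:5]1>>CC(=O)n1[cH:3][cH:6][c:8](-c2ccc(C)cc2)[cH:5]1.[H][H]`: H3-C3 breaks, C5-H5 breaks, and H3-H5 forms. C3 and C5 are both bonded to the ring nitrogen, which carries the acetyl group, so one hydrogen leaves from each of the two ring carbons beside that nitrogen. C8 carries the para-methylphenyl ring. The reactant has one double bond inside its five-membered ring, C6-C8. On the way to the product, C3-C6 gains double-bond character, C8-C5 gains double-bond character, and C6-C8 drops to a single bond.

The step drawn here, read from left to right, is a loss of dihydrogen from a five-membered ring (a 1,4-elimination across the ring).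

How high does the saddle point of this step stand? And how many different numbers can fairly be called its barrier? Note to self: keep each number tied to its kind of energy and to its zero.

The level is ωB97M-V/def2-TZVP//B3LYP-D3(BJ)/def2-SVP in the gas phase, the energies are given in electronic energy and a barrier is counted from the reactant at its lowest located minimum, unless something else is named. The starting figure for the step is a barrier of 60.8 kcal/mol above the reactant at its lowest located minimum, in electronic energy at ωB97M-V/def2-TZVP//B3LYP-D3(BJ)/def2-SVP in the gas phase.

Now go through the kinds of energy, one term at a time. Zero-point energy is the vibrational energy a molecule keeps even at absolute zero. With that term included, the step has a barrier of 55.7 kcal/mol above the reactant at its lowest located minimum, in electronic energy with zero-point energy at ωB97M-V/def2-TZVP//B3LYP-D3(BJ)/def2-SVP in the gas phase. Next comes enthalpy, where the calculation has a barrier of 55.4 kcal/mol above the reactant at its lowest located minimum, in enthalpy at ωB97M-V/def2-TZVP//B3LYP-D3(BJ)/def2-SVP in the gas phase. What about free energy? The step comes with a barrier of 55.5 kcal/mol above the reactant at its lowest located minimum, in free energy (harmonic, 1 atm) at ωB97M-V/def2-TZVP//B3LYP-D3(BJ)/def2-SVP in the gas phase. Then the treatment of the low modes, which gives a barrier of 55.8 kcal/mol above the reactant at its lowest located minimum, in free energy (low modes after Grimme, 1 atm) at ωB97M-V/def2-TZVP//B3LYP-D3(BJ)/def2-SVP in the gas phase. The standard state is the last thing on this line. With harmonic modes, the other standard state gives a barrier of 55.5 kcal/mol above the reactant at its lowest located minimum, in free energy (harmonic, 1 M) at ωB97M-V/def2-TZVP//B3LYP-D3(BJ)/def2-SVP in the gas phase. With the Grimme treatment, it gives a barrier of 55.8 kcal/mol above the reactant at its lowest located minimum, in free energy (low modes after Grimme, 1 M) at ωB97M-V/def2-TZVP//B3LYP-D3(BJ)/def2-SVP in the gas phase.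

The left-hand side is one molecule, so there are no two partners to separate and no complex of two partners to count from. Where else can the count start? From the minimum at the reactant end of the path, the step has a barrier of 60.8 kcal/mol above the minimum at the reactant end of the path, in electronic energy at ωB97M-V/def2-TZVP//B3LYP-D3(BJ)/def2-SVP in the gas phase.

Now the other end of the path, with `CC(=O)n1ccc(-c2ccc(C)cc2)c1` and `[H][H]` on the right. The step shows a reaction energy that comes to 15.2 kcal/mol between the minima at the two ends of the path, in electronic energy at B3LYP-D3(BJ)/def2-SVP in the gas phase. The step has a reaction energy that comes to 16.4 kcal/mol between the minima at the two ends of the path, in electronic energy at ωB97M-V/def2-TZVP//B3LYP-D3(BJ)/def2-SVP in the gas phase.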